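The bonds at issue are those of `Cl[C:5]1=[CH:1][CH:8]=[CH:3]C1.O=C/[CH:9]=[CH:7]/c1ccco1>>O=C[C@H:9]1[C@H:3]2C[C@:5](Cl)([CH:1]=[CH:8]2)[C@@H:7]1c1ccco1`. C5-C7 and C3-C9 have to be made, and these are the two bonds that form. In the five-membered ring of `Cl[C:5]1=[CH:1][CH:8]=[CH:3]C1`, C5-C1 drops to a single bond, C8-C3 drops to a single bond, and C1-C8 rises to a double bond. In `O=C/[CH:9]=[CH:7]/c1ccco1`, where C9 carries the formyl group and C7 carries the furan ring, C7-C9 drops to a single bond. C5 keeps its chlorine atom, and the methylene carbon between C3 and C5 ends up as a one-carbon bridge in the bicyclic product. As drawn, from left to right, this step is a Diels-Alder reaction.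

The saddle point of this step is exo, with the formyl group s-cis to the C7-C9 double bond, and its reacting atoms form a ring of six atoms. It and the minima on both sides were optimised at B3LYP-D3(BJ)/def2-SVP in the gas phase, and every other level named here is a single point on those geometries. What does each of those levels do to the barrier? How high does the barrier then stand at each level, and what does the reaction energy come to? Unless something else is named, an energy here is an electronic energy at B3LYP-D3(BJ)/def2-SVP in the gas phase and a barrier is counted from the separated molecules.

One single point swaps the basis set: set against B3LYP-D3(BJ)/def2-SVP, B3LYP-D3(BJ)/6-31G(d)//B3LYP-D3(BJ)/def2-SVP moves the barrier, counted from the separated molecules, by 0.3 kcal/mol: the two values count as about the same; both barriers are in electronic energy in the gas phase. Another swaps the basis set again: set against B3LYP-D3(BJ)/def2-SVP, B3LYP-D3(BJ)/def2-TZVP//B3LYP-D3(BJ)/def2-SVP raises the barrier, counted from the separated molecules, by 5.8 kcal/mol; both barriers are in electronic energy in the gas phase. A third keeps the basis set of the geometry's own level and swaps the density functional: set against B3LYP-D3(BJ)/def2-SVP, ωB97X-D/def2-SVP//B3LYP-D3(BJ)/def2-SVP raises the barrier, counted from the separated molecules, by 3.4 kcal/mol; both barriers are in electronic energy in the gas phase.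

As for the barriers themselves, the barrier in electronic energy above the separated molecules in the gas phase, always with the saddle point and the minima on both sides as optimised at B3LYP-D3(BJ)/def2-SVP, comes to 8.5 kcal/mol at B3LYP-D3(BJ)/def2-SVP, 8.8 kcal/mol at B3LYP-D3(BJ)/6-31G(d), 14.3 kcal/mol at B3LYP-D3(BJ)/def2-TZVP and 11.9 kcal/mol at ωB97X-D/def2-SVP.

Now the reaction energies. The step starts from a reaction energy of -20.5 kcal/mol in electronic energy between the separate, relaxed molecules of the two sides at B3LYP-D3(BJ)/def2-SVP in the gas phase. Beside it stands a reaction energy of -20.5 kcal/mol in electronic energy between the separate, relaxed molecules of the two sides at B3LYP-D3(BJ)/6-31G(d)//B3LYP-D3(BJ)/def2-SVP in the gas phase. The next entry is a reaction energy of -12.4 kcal/mol in electronic energy between the separate, relaxed molecules of the two sides at B3LYP-D3(BJ)/def2-TZVP//B3LYP-D3(BJ)/def2-SVP in the gas phase. The swap of density functional brings a reaction energy of -29.2 kcal/mol in electronic energy between the separate, relaxed molecules of the two sides at ωB97X-D/def2-SVP//B3LYP-D3(BJ)/def2-SVP in the gas phase. Outside that comparison, ωB97M-V/def2-TZVP, which benchmarks usually find more accurate, gives this step a barrier of 13.8 kcal/mol and a reaction energy of -26.0 kcal/mol on the same geometries.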